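Notes to self, starting from the drawn structures. `C=[C:8]=[CH2:4]` is a chain of three carbons with two cumulated double bonds: C8 is the central carbon, C4 one methylene end, and the other methylene end carries no label and stays a spectator. `[CH-:2]=[N+:3]=[N:9]C#N` has a terminal carbon C2 drawn with a negative formal charge, N3 beside it drawn with a positive one, then N9, and N9 bears the cyano group. In the product `C=[C:8]1[CH:2]=[N:3][N:9](C#N)[CH2:4]1` the atoms C8, C2, N3, N9 and C4 make up a ring of five members as drawn, with the spectator methylene left as a double bond outside the ring on C8 and the cyano group still on N9.

Two new bonds are needed: C8-C2 forms and C4-N9 forms. C4-C8 and N3-N9 each drop to a single bond. At the saddle point the reacting atoms form a ring of five atoms.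

Convention for everything below: the level is B3LYP-D3(BJ)/def2-SVP in the gas phase and the energies are given in electronic energy, unless something else is named; a barrier is counted from the separated molecules.

What is open: how high is the barrier at the geometry's own level? What do the other two levels give as single points? Which way does each shift go, and by how much?

The barriers come before the shifts: on the geometries optimised at B3LYP-D3(BJ)/def2-SVP, the saddle point's and those of the minima on both sides, the barrier in electronic energy above the separated molecules in the gas phase comes to 5.6 kcal/mol at B3LYP-D3(BJ)/def2-SVP, 10.5 kcal/mol at B3LYP/def2-SVP and 11.0 kcal/mol at M06-2X/def2-TZVP.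

The variant of the geometry's own level that leaves the dispersion term out is covered by a separate statement: at B3LYP-D3(BJ)/def2-SVP, in electronic energy, the D3(BJ) dispersion term lowers the barrier, counted from the separated molecules, by 4.9 kcal/mol.

Last comes the remaining level, set against the geometry's own: going from B3LYP-D3(BJ)/def2-SVP to M06-2X/def2-TZVP//B3LYP-D3(BJ)/def2-SVP, in electronic energy in the gas phase, raises the barrier, counted from the separated molecules, by 5.5 kcal/mol.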